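Which bonds have to change in `[CH:1]#[N+:4][S-:5].O=C/[CH:9]=[CH:8]/c1ccco1>>O=C[C@H:9]1[CH:1]=[N:4][S:5][C@@H:8]1c1ccco1`, and what barrier does the calculation give for that step?

Two bonds have to be made, C1-C9 and S5-C8. None breaks outright. Two others lose order: C1-N4 drops to a double bond and C9-C8 drops to a single bond. The step drawn here, read from left to right, is a 1,3-dipolar cycloaddition of a nitrile sulfide to an alkene.

Let us take the molecules one at a time. The nitrile sulfide `[CH:1]#[N+:4][S-:5]` is a chain of three heavy atoms. C1 carries one hydrogen and a triple bond to N4. N4 carries a formal positive charge, and S5, at the end of the chain, carries a formal negative charge and is bonded to N4 alone. The alkene `O=C/[CH:9]=[CH:8]/c1ccco1` has its double bond between C9 and C8. C9 carries one hydrogen and a formyl group. C8 carries one hydrogen and a furan ring, joined through the ring carbon next to the ring oxygen. As drawn, the formyl group and the furan ring stand on opposite sides of C9-C8. The two ends of the chain meet the two alkene carbons: C1 joins C9, the carbon with the formyl group, and S5 joins C8, the carbon with the furan ring.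

The product `O=C[C@H:9]1[CH:1]=[N:4][S:5][C@@H:8]1c1ccco1` holds a new five-membered ring of C1, N4, S5, C8 and C9. The formal charges of N4 and S5 are gone, C1 now bears a double bond to N4, and C8 and C9 are now stereocentres, each keeping its hydrogen and its group.

The geometries come from B3LYP-D3(BJ)/def2-SVP; the barriers, electronic energies in the gas phase, count from the separated molecules. This step's barrier is 9.7 kcal/mol at B3LYP/def2-SVP and 2.2 kcal/mol at B3LYP-D3(BJ)/def2-SVP: it moves by -7.5 kcal/mol. For that change the class's median is -9.6 kcal/mol over 462 steps computed alike; eight of ten lie between -11.5 kcal/mol and -7.5 kcal/mol; this step lies at the upper edge of that span. For a next step of this class computed alike: add the class's median to the barrier at B3LYP/def2-SVP and allow for 2.1 kcal/mol: in eight of ten or more of these steps the sum lay that near the barrier at B3LYP-D3(BJ)/def2-SVP. This step's own sum, 0.1 kcal/mol, misses its barrier at B3LYP-D3(BJ)/def2-SVP by 2.1 kcal/mol: within the allowance; without the median added the miss is 7.5 kcal/mol; this step is itself among the 462 steps counted.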